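`CC(=O)O[C:7]([CH:2]=[CH2:3])=[CH2:5].O=C1NC(=O)[CH:1]=[CH:9]1`

Picture the ring of six atoms in which the bonds change: C3, C2, C7 and C5 from the diene, C1 and C9 from the dienophile. The diene is `CC(=O)O[C:7]([CH:2]=[CH2:3])=[CH2:5]`, the dienophile is `O=C1NC(=O)[CH:1]=[CH:9]1`, and the reaction as drawn runs `CC(=O)O[C:7]([CH:2]=[CH2:3])=[CH2:5].O=C1NC(=O)[CH:1]=[CH:9]1>>CC(=O)O[C:7]1=[CH:2][CH2:3][C@H:9]2C(=O)NC(=O)[C@H:1]2[CH2:5]1`.

What has to happen in that ring? Two new bonds form, C3-C9 and C5-C1. C3-C2 drops to a single bond, C7-C5 drops to a single bond, C9-C1 drops to a single bond, and C2-C7 rises to a double bond. The ester group stays on C7 throughout. What you end up with is `CC(=O)OC1=CC[C@H]2C(=O)NC(=O)[C@H]2C1`, a six-membered ring fused to the five-membered ring that the dienophile brought along.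

Where, then, is the fork, if both paths make the same bonds and arrive at that one structure as drawn? It lies in the name each path goes by. On the endo path the rest of the dienophile's ring, the ring that holds C9 and C1, points towards the diene's two inner carbons, C2 and C7. On the exo path it points away from them. That leaves you with three questions. How long is each new bond at its transition state? How high is each barrier? And in what do the two transition states differ?

Take the endo path now. Its saddle point shows C3-C9 at 2.35 Å and C5-C1 at 2.22 Å at the endo transition state. Turn to the exo path, and its saddle point has C3-C9 at 2.29 Å and C5-C1 at 2.27 Å at the exo transition state.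

Now for the energies, and you need the convention for them: unless something else is named, an energy here is an electronic energy at ωB97M-V/def2-TZVP on geometries from B3LYP-D3(BJ)/def2-SVP in the gas phase, and a barrier is counted from the separated molecules. How high are the two barriers? In the calculation, going from the endo path to the exo path raises the barrier in electronic energy above the separated molecules at ωB97M-V/def2-TZVP//B3LYP-D3(BJ)/def2-SVP in the gas phase by 1.1 kcal/mol, from 11.1 kcal/mol to 12.2 kcal/mol. The verdict on the two paths comes straight from that: the endo path is favoured over the exo path, of the paths computed. And what about the product side? There, the reaction energy in electronic energy between the separate, relaxed molecules of the two sides at ωB97M-V/def2-TZVP//B3LYP-D3(BJ)/def2-SVP in the gas phase on the endo path, -52.9 kcal/mol, and that on the exo path, -52.9 kcal/mol, are about the same.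

What sets the two transition states apart? Begin with the bond from C3 to C9, where C3-C9 at the endo transition state, 2.35 Å, is longer than that bond at the exo transition state, 2.29 Å. Then look at the bond from C5 to C1, where C5-C1 at the endo transition state, 2.22 Å, is shorter than that bond at the exo transition state, 2.27 Å.

What do you see inside each structure? On the endo path, C3-C9 at the endo transition state, 2.35 Å, is longer than C5-C1, 2.22 Å. On the exo path, C3-C9 at the exo transition state, 2.29 Å, and C5-C1, 2.27 Å, are about the same.

Now turn from lengths to bond orders: bond orders are Wiberg bond orders in the IAO basis, at B3LYP-D3(BJ)/def2-SVP. Put the exo structure under that measure, and at the exo transition state, C5-C1 and C3-C9 are about equally far along. Now set the two paths side by side: the two paths are about the same in the share of its change in bond order that C3-C9 has made and the share of its change in bond order that C5-C1 has made, all at the transition state.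

Where do the saddle points stand along their paths? The transition state is early in both paths.

You can finish by setting the gap beside the barriers from the method behind the geometries: the barrier in electronic energy above the separated molecules at B3LYP-D3(BJ)/def2-SVP in the gas phase on the exo path, 6.7 kcal/mol, is higher than that on the endo path, 3.7 kcal/mol.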